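`[H]/N=[C:8](\[N:5]=[C:9](\N)O)[CH:3]=C`

A step for later, groups read off the drawing: C8 carries a vinyl group through C3, an imine nitrogen bearing one hydrogen, and N5, while C9 carries an amino group, a hydroxyl group and N5: `[H]/N=[C:8](\[N:5]=[C:9](\N)O)[CH:3]=C>>C=[CH:3][C:9](N)(O)[N:5]=[C:8]=N`. By its class are meant the steps of two public data sets, computed anew, that share its pattern of bonds formed, broken and changed in order between the same elements. The reactant is an open chain. The vinyl carbon C3 is bonded to C8, C8 is double-bonded to its imine nitrogen, and N5 is bonded to C8 by a single bond and to C9 by a double bond. So N5 is the one atom between the two carbons at issue, and it bears no hydrogen. C3 bears one hydrogen and a double bond to the methylene end of the vinyl group, and that double bond stays as drawn. Four bonds change, all of them among C3, C8, N5 and C9. C9-C3 forms, a new carbon-carbon bond. C8-C3 breaks. C8-N5 rises to a double bond. C9-N5 drops to a single bond. The vinyl group stays whole and changes its carbon partner, from C8 to C9, across N5. The amino group and the hydroxyl group on C9 keep their bonds, and every hydrogen stays on its atom. At the saddle point the reacting atoms form a ring of four atoms. The product is new in two places: C9 has four single bonds, to the vinyl group, the amino group, the hydroxyl group and N5, and C8 bears two double bonds, one to N5 and one to its imine nitrogen, and is bonded to nitrogen alone. Electronic energies in the gas phase, barriers from the minimum at the reactant end of the path; both levels on geometries from B3LYP-D3(BJ)/def2-SVP. -0.7 kcal/mol: by so much this step's barrier moves from M06-2X/def2-TZVP, 83.2 kcal/mol, to ωB97M-V/def2-TZVP, 82.5 kcal/mol. Of its class 135 steps are computed alike: for them that move has a median of +0.7 kcal/mol, and eight of ten lie between -1.7 kcal/mol and +2.5 kcal/mol: this step lies inside that span. In eight of ten or more of these steps the class's median, added to the barrier at M06-2X/def2-TZVP, gave the barrier at ωB97M-V/def2-TZVP to within 2.4 kcal/mol: on a next step of the class computed alike allow for that much. For this step the sum is 83.9 kcal/mol and the barrier at ωB97M-V/def2-TZVP 82.5 kcal/mol: 1.4 kcal/mol apart, within the allowance; with nothing added the two barriers lie 0.7 kcal/mol apart; this step is one of the 135 steps counted.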